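Notes to self on the chlorodiene plus lactone cycloaddition, exo path. On seeing the structures, the forecaster thought of a single ring-closing event between a four-carbon diene and the ring double bond of an unsaturated lactone.

What can be read straight off the drawing: partner A is `[CH2:8]=[CH:5]/[CH:7]=[CH:1]\Cl`, which bears C1, C5, C7 and C8, and partner B is `O=C1[CH:3]=[CH:9]CO1`, which bears C3 and C9. The chlorine stands on C1, at one end of the chain C1, C7, C5, C8. In the lactone, C3 is the carbon next to the carbonyl group and C9 is the carbon one position further on. Two bonds form, C8-C3 and C1-C9. The reacting atoms make a ring of six atoms at the saddle point. The full labelled reaction for later reference is `Cl/[CH:1]=[CH:7]\[CH:5]=[CH2:8].O=C1OC[CH:9]=[CH:3]1>>O=C1OC[C@H:9]2[C@@H:1](Cl)[CH:7]=[CH:5][CH2:8][C@@H:3]12`.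

Now the forecast. The forecaster reasoned that the carbonyl group would pull electron density from C3 and that the acceptor orbital would be biggest at C9. It thought the chlorine would act as a weak lone-pair donor and would get in the way of approach at C1. To the forecaster, the unsubstituted end C8 should be the more nucleophilic and more accessible terminus. The forecaster judged the pairing of C8 with C3 and of C1 with C9 to be the less natural electronic match, so it expected C8-C3 to be the shorter contact and C1-C9 the longer one at the transition state. On the barrier, the forecaster argued that the lactone would be only a middling acceptor and that the cis chlorine would make the curled diene shape costly. The height was therefore expected to sit toward the upper side for this class of reaction. The forecaster pictured forming bonds still long and a diene only partly reshaped, and it guessed a central transition state.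

Then the calculation, geometry first. The optimised saddle point has C8-C3 at 2.26 Å at the transition state. The forecast of 2.14 Å for C8-C3 came out 0.12 Å too short, which counts as a hit. The other new contact is C1-C9 at 2.27 Å. For this chlorine-bearing end, the forecast of 2.38 Å for C1-C9 came out 0.11 Å too long, which counts as a hit. The vibrational analysis shows a single imaginary frequency of 532i cm-1.

Energy next, and a convention to fix for these notes: what follows is electronic energy at B3LYP-D3(BJ)/def2-TZVP on geometries from B3LYP-D3(BJ)/def2-SVP in the gas phase wherever nothing else is named, with each barrier counted from the separated molecules. Splitting the saddle point into its two fragments, the electronic distortion energy of partner A at B3LYP-D3(BJ)/def2-SVP in the gas phase, 24.8 kcal/mol, is larger than that of partner B, 12.0 kcal/mol. Set against that cost is an electronic interaction energy of -16.9 kcal/mol between the two distorted partners at the transition state at B3LYP-D3(BJ)/def2-SVP in the gas phase. The geometry level itself yields a barrier in electronic energy above the separated molecules at B3LYP-D3(BJ)/def2-SVP in the gas phase that comes to 19.8 kcal/mol. With the triple-zeta single point the calculation finds a barrier in electronic energy above the separated molecules at B3LYP-D3(BJ)/def2-TZVP//B3LYP-D3(BJ)/def2-SVP in the gas phase that comes to 24.6 kcal/mol. The blind forecast of 22.0 kcal/mol for the barrier in electronic energy above the separated molecules at B3LYP-D3(BJ)/def2-TZVP//B3LYP-D3(BJ)/def2-SVP in the gas phase came out 2.6 kcal/mol too low. The product side lies at a reaction energy of -33.1 kcal/mol in electronic energy between the separate, relaxed molecules of the two sides at B3LYP-D3(BJ)/def2-TZVP//B3LYP-D3(BJ)/def2-SVP in the gas phase.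

Finally, how far along the bonds are. A definition for what comes next: by bond order is meant the Wiberg bond order in the IAO basis, by charge the IAO charge, at B3LYP-D3(BJ)/def2-SVP. In these terms, C8-C3 has covered 34% of the way to its product bond order at the transition state, and C1-C9 has covered 36% of the way to its product bond order. As an overall figure, the two forming bonds have made 35% of their change in bond order on average. On where the saddle point sits along the path, the blind forecast that the transition state would be central does not hold: the saddle point is early. With the geometries unchanged, a better level, ωB97M-V/def2-TZVP, gives this step a barrier of 27.5 kcal/mol and a reaction energy of -41.6 kcal/mol.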